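`COC(=O)CC1(CC(=O)OC)C[C:3](=[O+:8][O-:7])C1`

Which bonds have to be made and broken at C3, O7 and O8 in `COC(=O)CC1(CC(=O)OC)C[C:3](=[O+:8][O-:7])C1>>COC(=O)CC1(CC(=O)OC)C[C:3]2(C1)[O:8][O:7]2`, and what is each molecule?

C3-O7 is the bond to be made, and what gives way is the double bond C3-O8, which drops to a single bond.

As drawn, from left to right, this step is a closure of a carbonyl oxide to a dioxirane.

Take the left side, which is a neutral molecule carrying two formal charges. O8 bears the positive charge and O7, at the open end of a chain of three atoms that begins at C3, bears the negative charge. C3 carries no hydrogen, and O7 has one bonded neighbour here.

The carbon skeleton of the reactant is a ring of four carbon atoms. The ring carbon across from the carbonyl oxide carbon bears two identical arms, each a methylene group ending in a methyl ester. C3 is itself a member of that ring.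

Now the right side. The product holds a second ring, one of three atoms, made up of one carbon and two oxygens. That carbon is C3, which now belongs to both rings as a spiro centre and has four bonded neighbours where the reactant gave it three. O7 has two bonded neighbours here. The formal charges on O7 and O8 are gone, and the product as drawn carries none at any atom.

Energies, geometries and harmonic frequencies alike come from B3LYP-D3(BJ)/def2-SVP, gas phase; the class is one in which one molecule becomes another; both reaction energies are differences between the reactant and the product, each at its lowest located minimum, product side less reactant side.

The electronic reaction energy of this step, -21.2 kcal/mol, becomes -20.4 kcal/mol with zero-point energy: the correction amounts to +0.8 kcal/mol.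

With the count of molecules unchanged no vibration is won from free motion or lost to it; each vibration holds zero-point energy even at absolute zero, and the correction comes from how stiff the vibrations are on either side.

Over 17,607 computed steps of every class in which one molecule becomes another (up to 26 non-hydrogen atoms), 0.0 kcal/mol is the median correction, and from -0.9 kcal/mol to +1.9 kcal/mol lie four in five; where no class is known, the rule by the count of molecules adds nothing to the electronic reaction energy; keep a margin of 1.9 kcal/mol.

For the 32 steps counted in this class alone the correction has a median of +0.6 kcal/mol and spans +0.3 kcal/mol to +0.8 kcal/mol in four cases of five; the step told here stands at the upper end of that range.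

To estimate the reaction energy with zero-point energy of a further step of this class, add 0.6 kcal/mol to its electronic reaction energy and allow a margin of 0.3 kcal/mol, and at least four in five of the counted corrections lie that near the median; what the margin covers is the correction's spread, not the error of a reaction energy.

This step by the count of molecules: -21.2 kcal/mol unchanged, against -20.4 kcal/mol from the calculation, a gap of 0.8 kcal/mol, inside the count's margin of 1.9 kcal/mol.

With the class known, -21.2 kcal/mol plus 0.6 kcal/mol comes to -20.6 kcal/mol, which leaves 0.2 kcal/mol to the computed -20.4 kcal/mol, inside the class's margin of 0.3 kcal/mol; here the class's rule comes nearer.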